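A: Take `COC(=O)[C@:1]12[CH:6]=[CH:8][C@H:11]([CH2:10][CH2:3]1)[C:7](C#N)=[C:2]2C#N>>COC(=O)[c:1]1[cH:6][cH:8][cH:11][c:7](C#N)[c:2]1C#N.[CH2:10]=[CH2:3]`. The ester group sits on C1, and C1-C3 is one of the two bonds that must break. C11, at the end of the other bond, C11-C10, carries a hydrogen. The two cyano groups sit on C2 and C7, the neighbours of C1 and C11.

B: And the rest of the skeleton?

A: C6 and C8 share a drawn double bond, C7 and C2 share another, and C10 and C3 form a saturated bridge. When C1-C3 and C11-C10 break, C10 and C3 leave as ethylene and the ring that holds the other carbons becomes the arene. As drawn, from left to right, this step is a retro-Diels-Alder loss of an alkene from a bicyclooctadiene to an arene.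

B: What would one forecast from these structures alone?

A: The forecaster reasoned that two strong bonds would stretch at once. It thought the emerging arene would soften that cost, and it expected the cyano and ester groups to bring the barrier below what a bare cage would need. It reasoned that the opened cage and the new arene should outweigh the exchange of sigma bonds for pi bonds, so it expected a reaction that releases energy.

B: How high is the climb?

A: What follows is electronic energy at ωB97M-V/def2-TZVP on geometries from B3LYP-D3(BJ)/def2-SVP in the gas phase wherever nothing else is named, with each barrier counted from the reactant at its lowest located minimum. For the saddle point, the calculation finds a barrier of 35.6 kcal/mol in electronic energy above the reactant at its lowest located minimum at ωB97M-V/def2-TZVP//B3LYP-D3(BJ)/def2-SVP in the gas phase. On the height of the climb, the blind forecast of 40.0 kcal/mol for the barrier in electronic energy above the reactant at its lowest located minimum at ωB97M-V/def2-TZVP//B3LYP-D3(BJ)/def2-SVP in the gas phase was 4.4 kcal/mol too high.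

B: That is electronic energy alone. What do the vibrations do?

A: The first correction leaves a barrier of 32.9 kcal/mol in electronic energy with zero-point energy above the reactant at its lowest located minimum at ωB97M-V/def2-TZVP//B3LYP-D3(BJ)/def2-SVP in the gas phase. Next comes a barrier of 33.3 kcal/mol in enthalpy above the reactant at its lowest located minimum at ωB97M-V/def2-TZVP//B3LYP-D3(BJ)/def2-SVP in the gas phase. Then comes a barrier of 32.6 kcal/mol in free energy (harmonic, 1 atm) above the reactant at its lowest located minimum at ωB97M-V/def2-TZVP//B3LYP-D3(BJ)/def2-SVP in the gas phase.

B: And the soft vibrations?

A: In the treatment after Grimme, each vibration's entropy lies between that of a harmonic oscillator and that of a free rotor, the softer the vibration the closer to the rotor, while zero-point energy and enthalpy stay harmonic. That treatment gives a barrier of 32.6 kcal/mol in free energy (low modes after Grimme, 1 atm) above the reactant at its lowest located minimum at ωB97M-V/def2-TZVP//B3LYP-D3(BJ)/def2-SVP in the gas phase.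

B: And the standard state?

A: The harmonic treatment has a barrier of 32.6 kcal/mol in free energy (harmonic, 1 M) above the reactant at its lowest located minimum at ωB97M-V/def2-TZVP//B3LYP-D3(BJ)/def2-SVP in the gas phase. The treatment after Grimme has a barrier of 32.6 kcal/mol in free energy (low modes after Grimme, 1 M) above the reactant at its lowest located minimum at ωB97M-V/def2-TZVP//B3LYP-D3(BJ)/def2-SVP in the gas phase.

B: Where does the step lead?

A: The path shows a reaction energy in electronic energy between the minima at the two ends of the path at B3LYP-D3(BJ)/def2-SVP in the gas phase that comes to -2.7 kcal/mol. The step shows a reaction energy in electronic energy between the minima at the two ends of the path at ωB97M-V/def2-TZVP//B3LYP-D3(BJ)/def2-SVP in the gas phase that comes to 2.4 kcal/mol. The fragments show a reaction energy in electronic energy between the separate, relaxed molecules of the two sides at ωB97M-V/def2-TZVP//B3LYP-D3(BJ)/def2-SVP in the gas phase that comes to 6.4 kcal/mol. The blind forecast of -10.0 kcal/mol for the reaction energy in electronic energy between the separate, relaxed molecules of the two sides at ωB97M-V/def2-TZVP//B3LYP-D3(BJ)/def2-SVP in the gas phase was 16.4 kcal/mol too low.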